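`[O:6]=[C:1]([O:5]c1cc2c(Nc3ccc(c(Cl)c3F)Cl)ncnc2cc1OC)[N:4]1[CH2:3][C@@H]2C[C@H:2]1CN2C(C(F)=C)=O`

The carbonyl carbon C1 carries O6 and the aryl ether oxygen O5, and across the bond from it the ring nitrogen N4 carries the methylene carbon C3 and the bridgehead methine carbon C2. These atoms flank the moving part of `[O:6]=[C:1]([O:5]c1cc2c(Nc3ccc(c(Cl)c3F)Cl)ncnc2cc1OC)[N:4]1[CH2:3][C@@H]2C[C@H:2]1CN2C(C(F)=C)=O`. What happens here is a turn around the carbon-nitrogen bond in a carbamate. The ring holding N4 belongs to a bridged bicyclic diamine: a methylene bridge joins C2 to the opposite bridgehead, and the remaining ring nitrogen, bonded to that bridgehead, bears a fluorinated acryloyl amide. Beyond O5 lies a quinazoline core with a methoxy group on the neighbouring ring carbon and, on its pyrimidine ring, an amino link to a chlorinated, fluorinated phenyl ring. Each pair on the bond holds unlike partners: a methylene beside a methine on nitrogen, a carbonyl oxygen beside an ether oxygen on carbon. OrbMol v2 (a neural network potential) produced both geometries and energies. The drawing is silent on several matters. Which ring carbon faces O6 when the turn begins, and which when it ends? By what route do the groups on N4 pass the carbonyl? Does N4 keep its geometry along the way? What happens to the bonds around C1? And what does the passage cost? The shape comes first, at the outset, at the top and at the finish, and the energies follow. C3 and C2 trade places: C3 is on the side of O6 at the outset, C2 at the finish. At the top both groups on N4 lean toward O6, one on each face of the carbonyl plane. The angles are read from O6 across C1-N4 to each ring carbon. The dihedral angle O6-C1-N4-C3 reads 58° at the top, against about 15° at the outset and about 170° at the finish. The torsion angle O6-C1-N4-C2 reads -60° at the top, against about 165° at the outset and about 10° at the finish. Attention now moves from angles to distances. At the outset C1-N4 is 1.35 Å, at the top 1.41 Å, at the finish 1.34 Å. At the outset C1-O6 is 1.21 Å, at the top 1.20 Å, at the finish 1.21 Å. At the top C1-O5 measures 1.35 Å; it is 1.37 Å at the outset and 1.37 Å at the finish. The potential was trained to match ωB97M-V/def2-TZVPD. The remaining question of shape concerns the nitrogen. The angle sum at N4 reads about 330° at the top, against 355° at the outset and 358° at the finish. Counting starts at the first minimum, with gas-phase electronic energy. The path from one end to the other crosses a saddle point 16.2 kcal/mol above the start. The path was followed from one starting conformer. The end minus the start is 0.5 kcal/mol, too little to call one the lower. Just one of the two ways over the top was computed.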